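The forecaster thought first of a dipole adding across an alkene in a single step. As drawn, one molecule has an oxygen, a nitrogen and a methylene carbon in a row, with an ethyl group on the nitrogen. The other is a vinyl ketone whose carbonyl carbon carries a trifluoromethyl group. The labelled reaction is `CC[N+:7](=[CH2:9])[O-:6].O=C(C(F)(F)F)[CH:5]=[CH2:1]>>CC[N:7]1[CH2:9][C@H:5](C(=O)C(F)(F)F)[CH2:1][O:6]1`. For the names used below, partner A is `[CH2:9]=[N+:7]([O-:6])CC`, which bears O6, N7 and C9, and partner B is `[CH2:1]=[CH:5]C(=O)C(F)(F)F`, which bears C1 and C5. Two new bonds close the ring: C9-C5 forms and O6-C1 forms. The product is a saturated ring of five atoms with the ketone side chain on C5.

The forecaster reasoned that the trifluoroacetyl group would push the alkene's empty orbital down. It reasoned that the methylene end of the dipole, bearing nothing but hydrogens, should be open to approach, and mistook it for the nucleophilic end, which in a nitrone like this is the oxygen. From this the forecaster expected the carbon-carbon contact to be the tighter of the two at the saddle point. The forecaster thought that the oxygen-carbon contact would trail, since it mistook the terminal alkene carbon for the less activated position, when that carbon, β to the carbonyl group, is in fact the alkene's more electrophilic end. With both contacts still long and the alkene only partly pyramidalised, the forecaster expected an early transition state. For the barrier, the forecaster assumed that the electronic part would be small, and it reasoned that the free-energy cost of bringing two molecules together should make up the rest.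

Now the calculation, starting with geometry. The reacting atoms form a ring of five atoms at the saddle point, in the exo arrangement, with the ketone's carbonyl group s-cis to the reacting double bond beside it, and the path has a single stage. The optimised saddle point has C9-C5 measuring 2.37 Å at the transition state. On that carbon-carbon distance, the forecast of 2.20 Å for C9-C5 is 0.17 Å shorter than the calculated value. The other new contact comes out as O6-C1 measuring 1.85 Å. The forecast of 2.40 Å for O6-C1 is 0.55 Å longer than the calculated value. For reference, the finished ring has C9-C5 measuring 1.57 Å at the product end of the path and O6-C1 measuring 1.44 Å. The vibration that carries the system over the top is a single imaginary frequency of 376i cm-1, and of the stretching of the two forming bonds in the imaginary mode, O6-C1 makes up 59%.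

Next question: how far has each bond come? A note for later on what the words mean: the bond orders are of Wiberg's kind, in the IAO basis and the charges are IAO charges, at B3LYP-D3(BJ)/def2-SVP. By bond order, the bond order of C9-C5 at the transition state, 0.28, is smaller than that of O6-C1, 0.52. As shares of the whole change, C9-C5 has made 28% of its change in bond order at the transition state, while O6-C1 has made 51% of its change in bond order. The bonds inside the two partners are also on the move: I find a bond order of 1.47 for C9-N7, a bond order of 1.35 for C5-C1 and a bond order of 1.15 for N7-O6. The index for evenness is a synchronicity of 0.71 at the transition state. Averaged, the two forming bonds have made 40% of their change in bond order on average at the transition state. Regarding the place of the saddle point along the path, the blind forecast that the transition state would be early holds: the saddle point is early.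

The orbitals are worth noting too: the gap from the HOMO of partner B to the LUMO of partner A at B3LYP-D3(BJ)/def2-SVP, 7.3 eV, is larger than the gap from the HOMO of partner A to the LUMO of partner B at B3LYP-D3(BJ)/def2-SVP, 3.4 eV.

Last, the energies. Convention for everything below: the level is ωB97M-V/def2-TZVP//B3LYP-D3(BJ)/def2-SVP in the gas phase and the energies are given in free energy (low modes after Grimme, 1 M), unless something else is named; a barrier is counted from the separated molecules. Splitting the electronic energy at the saddle point into parts, bending the partners costs something, and the electronic distortion energy of partner A at B3LYP-D3(BJ)/def2-SVP in the gas phase, 13.0 kcal/mol, is larger than that of partner B, 11.0 kcal/mol. Against that stands an electronic interaction energy of -24.9 kcal/mol between the two distorted partners at the transition state at B3LYP-D3(BJ)/def2-SVP in the gas phase. The result at the geometry level is a barrier of -0.8 kcal/mol in electronic energy above the separated molecules at B3LYP-D3(BJ)/def2-SVP in the gas phase. The ring closure as a whole comes with a -16.1 kcal/mol reaction energy in free energy (low modes after Grimme, 1 M) between the separate, relaxed molecules of the two sides at ωB97M-V/def2-TZVP//B3LYP-D3(BJ)/def2-SVP in the gas phase. The number to remember for the climb is a barrier of 16.8 kcal/mol in free energy (low modes after Grimme, 1 M) above the separated molecules at ωB97M-V/def2-TZVP//B3LYP-D3(BJ)/def2-SVP in the gas phase. Set against this, the blind forecast of 21.0 kcal/mol for the barrier in free energy (low modes after Grimme, 1 M) above the separated molecules at ωB97M-V/def2-TZVP//B3LYP-D3(BJ)/def2-SVP in the gas phase lies 4.2 kcal/mol over the calculated value.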